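`C[Si:5](C)(C)[CH2:3][C:9](c1cccc(C#N)c1)=[O:7]>>C[Si:5](C)(C)[O:7][C:9](c1cccc(C#N)c1)=[CH2:3]`

`C[Si:5](C)(C)[CH2:3][C:9](C1CC1)=[O:7]>>C[Si:5](C)(C)[O:7][C:9](C1CC1)=[CH2:3]`

The pair shown is made of two reactions of a single class: each time, from left to right as drawn, a 1,3-shift of a silyl group from carbon to oxygen.

Both the 3-cyanophenyl member and the cyclopropyl member are built around the same four reacting atoms: the silicon Si5 of a trimethylsilyl group, the methylene carbon C3, the carbon C9 and the oxygen O7. On the left-hand side of each reaction stands a ketone, with O7 doubly bonded to C9 and with C3 joining C9 to Si5. On the right-hand side stands a silyl enol ether, in which Si5 is bonded to O7 and C3 is the terminal carbon of a double bond to C9. The right-hand side has the new bond Si5-O7, and Si5-C3 is lost. C3-C9 rises to a double bond, and C9-O7 drops to a single bond. The one group that is changed from one member to the other sits directly on C9, an atom whose bonds change. On the left-hand side C9 is the carbonyl carbon that bears this group; on the right-hand side it is the alkene carbon that bears both this group and O7. In the 3-cyanophenyl member, a carbon of a benzene ring is attached to C9. The cyano group stands further off, meta to that attachment. In the cyclopropyl member, a carbon of the cyclopropane ring is attached to C9. That ring has three carbon atoms.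

Neither the level nor the medium changes: each number is a reaction energy at B3LYP-D3(BJ)/def2-SVP in the gas phase; lower means more negative or less positive, and a lower member is named only where the two differ by more than 1.0 kcal/mol; either member's reaction energy is a difference between the reactant and the product, each at its lowest located minimum: right-hand side less left-hand side; the same structures, optimised at B3LYP-D3(BJ)/def2-SVP, are used for both kinds of energy, and the harmonic frequencies come from that level; the conditions behind a free energy are an ideal gas at 1 atm for each molecule, and 298.15 K.

The 3-cyanophenyl member has a reaction energy of -7.1 kcal/mol in electronic energy, the cyclopropyl member one of -5.8 kcal/mol; the two differ by 1.3 kcal/mol, with the 3-cyanophenyl member the lower.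

In free energy, -7.5 kcal/mol is computed as the reaction energy of the 3-cyanophenyl member, -6.1 kcal/mol as that of the cyclopropyl member: a difference of 1.4 kcal/mol, and the 3-cyanophenyl member lies lower.

The difference, the cyclopropyl member's reaction energy less the 3-cyanophenyl member's, is itself a reaction energy: that of a formal exchange, the cyclopropyl member's reaction run forwards and the 3-cyanophenyl member's run backwards.

The 3-cyanophenyl member's reaction energy shifts by -0.4 kcal/mol between electronic energy and free energy; the cyclopropyl member's shifts by -0.3 kcal/mol; the difference between the two changes by 0.1 kcal/mol, from +1.3 kcal/mol to +1.4 kcal/mol.

From 185 reactions of this class 196 pairs were formed and counted: one reaction energy shifts by 0.5 kcal/mol and a pair's difference by 0.6 kcal/mol (median sizes); in eight pairs out of ten the difference changes by 1.2 kcal/mol at most; for the 145 pairs that can be ranked in electronic energy, the ranking in free energy is the same in 136, reversed in none and too close to call in 9; this pair was itself counted for the class.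

For a pair of the class that was not counted, the difference in free energy can be put equal to the one in electronic energy, a rule that is off by 1.2 kcal/mol or less eight times out of ten; in 136 of the 145 ranked pairs the lower member stays the same; here the difference is no steadier than a single reaction energy, whose median shift is 0.5 kcal/mol against 0.6 kcal/mol; the 1.2 kcal/mol reflects how the differences scatter, not how accurate the harmonic treatment is.

For this pair the rule is off by 0.1 kcal/mol, a miss within the 1.2 kcal/mol that covers eight pairs in ten; the ranking is the same both times: the 3-cyanophenyl member lies lower in electronic energy and in free energy.

How often such an estimate holds was counted on some computed cases of the class; for further cases it may hold less often.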